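The diene `C[C:9]1=[CH:4]C[CH:7]=[CH:6]1` is a five-membered ring that holds both of its double bonds, with a methyl group on C9, one of the two inner carbons of the diene unit. Its partner `[CH2:3]=[CH:1]C=O` bears an aldehyde group on C1, while C3 is an unsubstituted methylene end. In the product `C[C:9]1=[CH:6][C@H:7]2C[C@@H:4]1[CH2:3][C@H:1]2C=O` two bonds are new. C4-C3 forms, and C7-C1 forms. C4-C9 drops to a single bond, C6-C7 drops to a single bond, and C3-C1 drops to a single bond, while C9-C6 rises to a double bond. The reacting atoms form a ring of six atoms at the transition state, which is endo, with the enal s-cis.

The forecaster reasoned that the ring locks the diene in the shape needed for reaction, so that no conformational price would be paid. It reasoned that the methyl group would enrich the diene and that the aldehyde group would polarise the alkene toward C3. The barrier was therefore expected to be the kind that goes with a reactive cyclic diene and a small activated alkene. For the reaction energy the forecaster argued that two pi bonds would be traded for two sigma bonds with a strong release of energy, and it thought that the bicyclic frame and the lost conjugation of the enal would take something back.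

A word on convention comes before any energy: what follows is electronic energy at ωB97M-V/def2-TZVP on geometries from B3LYP-D3(BJ)/def2-SVP in the gas phase wherever nothing else is named, with each barrier counted from the separated molecules. The saddle point then stands as a 10.7 kcal/mol barrier in electronic energy above the separated molecules at ωB97M-V/def2-TZVP//B3LYP-D3(BJ)/def2-SVP in the gas phase. The blind forecast of 13.5 kcal/mol for the barrier in electronic energy above the separated molecules at ωB97M-V/def2-TZVP//B3LYP-D3(BJ)/def2-SVP in the gas phase was 2.8 kcal/mol too high. On the balance between the two sides, the blind forecast of -33.0 kcal/mol for the reaction energy in electronic energy between the separate, relaxed molecules of the two sides at ωB97M-V/def2-TZVP//B3LYP-D3(BJ)/def2-SVP in the gas phase was 3.2 kcal/mol too low.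

The same saddle point can be quoted in other kinds of energy. As the next kind, going from electronic energy to electronic energy with zero-point energy at B3LYP-D3(BJ)/def2-SVP in the gas phase raises the barrier, counted from the separated molecules, by 2.2 kcal/mol. For the thermal quantity, going from electronic energy to enthalpy at B3LYP-D3(BJ)/def2-SVP in the gas phase raises the barrier, counted from the separated molecules, by 1.3 kcal/mol. The free energy comes out as a 25.9 kcal/mol barrier in free energy (harmonic, 1 atm) above the separated molecules at ωB97M-V/def2-TZVP//B3LYP-D3(BJ)/def2-SVP in the gas phase. With the low modes treated differently, the calculation has a 26.0 kcal/mol barrier in free energy (low modes after Grimme, 1 atm) above the separated molecules at ωB97M-V/def2-TZVP//B3LYP-D3(BJ)/def2-SVP in the gas phase. The standard state of a free energy for dissolved species is a fixed reference concentration of each species, in place of the fixed reference pressure used for a gas. Quoted for that state, the step has a 24.0 kcal/mol barrier in free energy (harmonic, 1 M) above the separated molecules at ωB97M-V/def2-TZVP//B3LYP-D3(BJ)/def2-SVP in the gas phase.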